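`C[C@:7]1(c2ccc([N+](=O)[O-])cc2)[CH2:5][C:4](=O)[O:3]1`

Bonds to track, by label: C5-C4, C7-O3, C5-C7 and O3-C4, all in this reaction: `C[C@:7]1(c2ccc([N+](=O)[O-])cc2)[CH2:5][C:4](=O)[O:3]1>>C[C:7](c1ccc([N+](=O)[O-])cc1)=[CH2:5].O=[C:4]=[O:3]`. As drawn, from left to right, this step is a loss of carbon dioxide from a beta-lactone ([2+2] cycloreversion to an alkene).

The reactant is a four-membered ring of C7, C5, C4 and O3, so walk round it atom by atom. C7 is a quaternary carbon: besides its two ring bonds, to C5 and to O3, it carries a methyl group and a para-nitrophenyl group, and it is the one stereocentre as drawn. C5 is a methylene carbon with two hydrogens, placed between C7 and C4. C4 is the carbonyl carbon of the ring's ester group: it holds its exocyclic oxygen by a double bond and has single bonds to C5 and O3. O3 is the ring oxygen, joined by single bonds to C4 and C7. The nitro group stands on the aromatic ring, para to the carbon attached to C7. Neither the methyl group nor the para-nitrophenyl group has a bond on the list of changes.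

Two ring bonds break, C5-C4 and C7-O3, and they lie opposite each other in the ring. The remaining two ring bonds stay in place: C5-C7 rises to a double bond, and O3-C4 rises to a double bond. No bond forms between atoms that were unconnected in the reactant, and no hydrogen changes its carbon. One molecule gives two. In the alkene, C7 bears the methyl and para-nitrophenyl groups and is a stereocentre no longer, and C5 is a terminal methylene carbon. In carbon dioxide, C4 holds O3 and its carbonyl oxygen by double bonds.

Counted from the reactant at its lowest located minimum; in this class one molecule passes through the saddle point; all at B3LYP-D3(BJ)/def2-SVP in the gas phase, the geometries and harmonic frequencies too. Vibrations keep half a quantum each even at absolute zero: the zero-point energy; its change on the way to the saddle point goes into the barrier. A correction of -2.4 kcal/mol leads from 33.7 kcal/mol in electronic energy to 31.3 kcal/mol with zero-point energy. 170 reactions counted for the class: a median correction of -2.4 kcal/mol, four in five between -2.8 kcal/mol and -2.0 kcal/mol. For a further reaction of the class: its electronic barrier less 2.4 kcal/mol, margin 0.4 kcal/mol: enough in at least four of five counted reactions. For this reaction the median correction gives 31.3 kcal/mol, the computed barrier 31.3 kcal/mol: a gap of 0.0 kcal/mol, inside the margin.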